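`O=C(C(F)(F)F)[C:9]1=[CH:5][CH2:2][CH2:7]1>>O=C(C(F)(F)F)[C:9]([CH:5]=[CH2:2])=[CH2:7]` and `CC(=O)c1ccc([C:9]2=[CH:5][CH2:2][CH2:7]2)cc1>>CC(=O)c1ccc([C:9]([CH:5]=[CH2:2])=[CH2:7])cc1`.

The pair shown is made of two reactions of a single class: each time, from left to right as drawn, an electrocyclic ring opening of a cyclobutene.

The single change from one structure to the other is the group on C9: a trifluoroacetyl group in the trifluoroacetyl member, a 4-acetylphenyl group in the 4-acetylphenyl member. In the trifluoroacetyl member, the carbonyl carbon of that group is bonded directly to C9; in the 4-acetylphenyl member, a carbon of the benzene ring is bonded to C9, and the acetyl group stands at the opposite ring position, further off. Each left-hand side is a cyclobutene, a four-membered carbon ring with one double bond in it. Each right-hand side has no cyclobutene ring: C7, C9, C5 and C2 form an open chain of four carbons. For both members, C2-C7 breaks. C2-C5 rises to a double bond, C9-C7 rises to a double bond, and C5-C9 drops to a single bond. The changed group stands on C9 on each side, an atom whose bonds to C5 and C7 change; C7, next to C9, is one end of the broken bond, and C2, the other end, lies two bonds from C9.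

The reaction energies compared come from the single level B3LYP-D3(BJ)/def2-SVP, for the gas phase; lower means further towards the negative; at 1.0 kcal/mol or less apart, two reaction energies are too close to call; for both members the reaction energy is taken between the reactant and the product, each at its lowest located minimum, right-hand side less left-hand side; structures are not part of the comparison: reactants and products are those of B3LYP-D3(BJ)/def2-SVP, and so are the harmonic frequencies; the conditions behind a free energy are an ideal gas at 1 atm for each molecule, and 298.15 K.

In electronic energy the trifluoroacetyl member shows a reaction energy of -4.3 kcal/mol, the 4-acetylphenyl member one of -5.6 kcal/mol; the 4-acetylphenyl member's reaction energy is the lower of the two, by 1.3 kcal/mol.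

In free energy, -4.9 kcal/mol is computed as the reaction energy of the trifluoroacetyl member, -6.7 kcal/mol as that of the 4-acetylphenyl member: a difference of 1.8 kcal/mol, and the 4-acetylphenyl member lies lower.

Subtracting the trifluoroacetyl member's reaction energy from the 4-acetylphenyl member's gives the energy of a formal exchange: the 4-acetylphenyl member's reaction forwards, the trifluoroacetyl member's backwards.

The shifts from electronic energy to free energy are -0.6 kcal/mol (the trifluoroacetyl member) and -1.1 kcal/mol (the 4-acetylphenyl member): the difference goes from -1.3 kcal/mol to -1.8 kcal/mol, a change of 0.5 kcal/mol.

Within the class (177 counted pairs from 120 reactions), a pair's difference changes by a median of 0.4 kcal/mol, against 1.2 kcal/mol for a reaction energy alone, both as sizes; in eight pairs out of ten the change is 0.7 kcal/mol or less; for the 114 pairs that can be ranked in electronic energy, the ranking in free energy is the same in 108, reversed in none and too close to call in 6; this pair was itself counted for the class.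

In the case of one more pair from this class, estimate the difference in free energy by the one in electronic energy; eight times out of ten the two lie within 0.7 kcal/mol; in 108 of the 114 ranked pairs the lower member stays the same; a difference changes by 0.4 kcal/mol in the median, a reaction energy on its own shifts by 1.2 kcal/mol: at least twice as much; whether the harmonic treatment is right in itself, these counts do not say.

For this pair the rule is off by 0.5 kcal/mol, a miss within the 0.7 kcal/mol that covers eight pairs in ten; the 4-acetylphenyl member stays the lower member, in electronic energy and in free energy.

How often such an estimate holds was counted on some computed cases of the class; for further cases it may hold less often.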